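The groups at the reacting atoms can be read straight off the drawn reaction, `c1ccc(/[CH:3]=[CH:4]/[CH2:2][N:1]=[N+:6]=[N-:7])cc1>>c1ccc([C@H:3]([N:7]=[N+:6]=[N-:1])[CH:4]=[CH2:2])cc1`. On the left stands `[N-:7]=[N+:6]=[N:1][CH2:2]/[CH:4]=[CH:3]/c1ccccc1`: C3 carries a phenyl group and one hydrogen, C4 carries one hydrogen, and C2 carries two hydrogens and the azide group, joined through N1. On the right stands `[CH2:2]=[CH:4][C@@H:3]([N:7]=[N+:6]=[N-:1])c1ccccc1`: the phenyl group and its hydrogen remain on C3, which now also carries the azide group, joined through N7, while C4 and C2 make up a vinyl group that ends in a methylene. The step drawn here, read from left to right, is a [3,3]-sigmatropic shift of an allylic azide (Winstein rearrangement).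

Six labelled atoms take part, and in the reactant they lie in one chain: C3, C4, C2, N1, N6, N7. The two ends of that chain, C3 and N7, are the atoms that become bonded. N7-C3 forms as the new bond, and N1-C2 breaks in the middle of the chain. In the carbon part, C2-C4 rises to a double bond and C4-C3 drops to a single bond. The double bond of the three-carbon unit thus moves from the end that bears the phenyl group to the methylene end.

In the nitrogen part, N6 is the central atom of the azide group on both sides, drawn with a formal positive charge and with a double bond to each neighbour. The two outer atoms exchange their roles. In the reactant N1 is bound to carbon and N7 is the terminal atom with the formal negative charge; in the product N7 is bound to carbon and N1 is the terminal atom with that charge.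

C2 begins as a saturated carbon bearing nitrogen and ends as the terminal carbon of an alkene. C3 begins as an alkene carbon and ends as a saturated carbon with four different groups on it: the phenyl group, hydrogen, N7 and C4. The product is drawn with one configuration at that centre. The phenyl group itself is drawn alike on both sides. Reactant and product have the same atoms and are isomers.

How far a bond has come means the share that it has made of its change in Wiberg bond order between the path's two ends; energies are electronic, at B3LYP-D3(BJ)/def2-SVP, in the gas phase, counted from the minimum at the reactant end of the path. This step's barrier is 25.2 kcal/mol and its reaction energy +4.5 kcal/mol. At the saddle point N7-C3 measures 2.14 Å (bond order 0.34) and N1-C2 measures 2.25 Å (bond order 0.27). The 47 steps of its class, computed alike, have a median of 53% for how far the two forming and breaking bonds have come at the saddle point, and eight of ten lie between 50% and 54%; here it is 54% on the mean: this step lies at the upper edge of that span, within a point of its end. Up to a reaction energy of +3.7 kcal/mol, their median, these steps make up the less uphill half, with saddle points at a median of 50%; the other half at 54%: in this class the bonds have come less far at the saddle points of the less uphill steps; this step is of the more uphill half. Its class beside two others computed alike, in the order of their median reaction energies; each gives that median and the median of how far the bonds have come at the saddle points: 126 steps of the kind a 1,3-dipolar cycloaddition of an azomethine imine to an alkene: -37.4 kcal/mol, 31%; 39 steps of the kind an uncatalysed four-centre hydrosilylation of carbon dioxide: -12.1 kcal/mol, 49%; this step's own class, 47 steps: +3.7 kcal/mol, 53%. In 0 of every 100 steps of this step's class the bond that stands in N7-C3's place is further along at the saddle point than the one in N1-C2's, in 94 the other way round; in 6 the two are level or no call can be made; in this step N1-C2 is the further along. In this step's class the bonds have come within 3 points of the class's median in eight of ten or more of the steps: so much to allow for on a next step of the class; less far the less uphill that next step is.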